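Question: for the addition of `C=[N+]=[N-]` to `C/C=C/OC`, how high is the barrier, and how does that number depend on the level at which it is evaluated?

Answer. Start with the groups on the reacting atoms, using the labelled reaction `[CH2:6]=[N+:7]=[N-:4].CO/[CH:8]=[CH:9]/C>>CO[C@@H:8]1[CH2:6][N:7]=[N:4][C@H:9]1C`. In `[CH2:6]=[N+:7]=[N-:4]`, C6 is a methylene end that carries only hydrogens, N7 is the central nitrogen with the formal positive charge, and N4 is the terminal nitrogen with the formal negative charge. In `CO/[CH:8]=[CH:9]/C`, C8 bears the methoxy group and C9 bears a methyl group, and the two groups stand on opposite sides of the double bond. Two new bonds appear in the product `CO[C@@H:8]1[CH2:6][N:7]=[N:4][C@H:9]1C`. C6-C8 forms, so the methylene end is joined to the carbon that holds the methoxy group. N4-C9 forms, so the terminal nitrogen is joined to the carbon that holds the methyl group. As drawn, C6-N7 drops to a single bond, and C8-C9 drops to a single bond as well. At the saddle point the reacting atoms C6, N7, N4, C9 and C8 form a ring of five atoms.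

The saddle point and the minima on both sides of it were optimised at B3LYP-D3(BJ)/def2-SVP, and every other level named below is a single point on those structures. What remains open is this: how high is the barrier at the level of the geometries, what is the reaction energy there, and what does each of the other levels give?

A convention comes ahead of the energies: energies are given in electronic energy at B3LYP-D3(BJ)/def2-SVP in the gas phase, unless something else is named, and a barrier is counted from the separated molecules. For the step itself the calculation finds a barrier of 18.2 kcal/mol in electronic energy above the separated molecules at B3LYP-D3(BJ)/def2-SVP in the gas phase. The product side comes with a reaction energy of -29.8 kcal/mol in electronic energy between the separate, relaxed molecules of the two sides at B3LYP-D3(BJ)/def2-SVP in the gas phase.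

Now the whole set of levels, one beside the other: the barrier in electronic energy above the separated molecules in the gas phase, always with the saddle point and the minima on both sides as optimised at B3LYP-D3(BJ)/def2-SVP, comes to 18.2 kcal/mol at B3LYP-D3(BJ)/def2-SVP, 16.1 kcal/mol at B3LYP-D3(BJ)/6-31G(d), 20.3 kcal/mol at B3LYP-D3(BJ)/def2-TZVP, 19.1 kcal/mol at M06-2X/6-31G(d), 23.2 kcal/mol at M06-2X/def2-TZVP and 17.7 kcal/mol at PBE0-D3(BJ)/def2-SVP.

The shifts are taken one by one, in the order that the names suggest. Going from B3LYP-D3(BJ)/def2-SVP to B3LYP-D3(BJ)/6-31G(d)//B3LYP-D3(BJ)/def2-SVP, in electronic energy in the gas phase, lowers the barrier, counted from the separated molecules, by 2.1 kcal/mol. Going from B3LYP-D3(BJ)/def2-SVP to B3LYP-D3(BJ)/def2-TZVP//B3LYP-D3(BJ)/def2-SVP, in electronic energy in the gas phase, raises the barrier, counted from the separated molecules, by 2.1 kcal/mol.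

Two further shifts come next. Going from B3LYP-D3(BJ)/def2-SVP to M06-2X/6-31G(d)//B3LYP-D3(BJ)/def2-SVP, in electronic energy in the gas phase, moves the barrier, counted from the separated molecules, by 0.8 kcal/mol, which counts as about the same. Going from B3LYP-D3(BJ)/def2-SVP to M06-2X/def2-TZVP//B3LYP-D3(BJ)/def2-SVP, in electronic energy in the gas phase, raises the barrier, counted from the separated molecules, by 5.0 kcal/mol.

One shift is left. Going from B3LYP-D3(BJ)/def2-SVP to PBE0-D3(BJ)/def2-SVP//B3LYP-D3(BJ)/def2-SVP, in electronic energy in the gas phase, moves the barrier, counted from the separated molecules, by 0.5 kcal/mol, which counts as about the same.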